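Which bonds have to change in `C[C:2]1=[C:5](Cl)[CH2:3]S[CH2:8]1>>C[c:2]1[c:5](Cl)[cH:3]s[cH:8]1.[H][H]`? H3-H8 forms, while H3-C3 breaks and C8-H8 breaks. Each hydrogen leaves a different carbon of the ring, and those two carbons, C3 and C8, flank the sulfur atom. The ring of the reactant has five atoms: C2, which carries the methyl group, C5, which carries the chlorine, C3, the sulfur and C8. The step drawn here, read from left to right, is a loss of dihydrogen from a five-membered ring (a 1,4-elimination across the ring). The carbon framework changes as well: C3-C5 gains double-bond character, C2-C8 gains double-bond character, and C5-C2 drops to a single bond.

What has to be known before a height for this step means anything? To begin with, where the structures came from. The saddle point and the minima on both sides were optimised at B3LYP-D3(BJ)/def2-SVP, the geometry's own level. Each of the other three levels, M06-2X/6-31G(d), PBE0-D3(BJ)/def2-TZVP and ωB97X-D/def2-TZVP, is a single point on those geometries. Two questions stay open. How far does the barrier shift when the energy is taken at another level on the same structures? And what height does each level assign to this one saddle point?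

Unless the sentence names something else, read every energy as electronic energy at B3LYP-D3(BJ)/def2-SVP in the gas phase and every barrier as measured from the reactant at its lowest located minimum.

The shifts come first, one level at a time. What does the first single point do? In electronic energy in the gas phase, the change from B3LYP-D3(BJ)/def2-SVP to M06-2X/6-31G(d)//B3LYP-D3(BJ)/def2-SVP raises the barrier, counted from the reactant at its lowest located minimum, by 7.5 kcal/mol. Next stand the two levels with one basis set in common. What happens under the first of them? In electronic energy in the gas phase, the change from B3LYP-D3(BJ)/def2-SVP to PBE0-D3(BJ)/def2-TZVP//B3LYP-D3(BJ)/def2-SVP moves the barrier, counted from the reactant at its lowest located minimum, by 0.6 kcal/mol: the two values count as about the same. And under the remaining one? In electronic energy in the gas phase, the change from B3LYP-D3(BJ)/def2-SVP to ωB97X-D/def2-TZVP//B3LYP-D3(BJ)/def2-SVP raises the barrier, counted from the reactant at its lowest located minimum, by 4.9 kcal/mol.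

With the shifts in hand, a sceptic can ask for the heights themselves, in the same order of levels. The barrier in electronic energy above the reactant at its lowest located minimum in the gas phase, always with the saddle point and the minima on both sides as optimised at B3LYP-D3(BJ)/def2-SVP, comes to 62.1 kcal/mol at B3LYP-D3(BJ)/def2-SVP, 69.6 kcal/mol at M06-2X/6-31G(d), 61.5 kcal/mol at PBE0-D3(BJ)/def2-TZVP and 67.0 kcal/mol at ωB97X-D/def2-TZVP.

One question remains, put to the two ends of the step: what separates the ring on the left from the ring and dihydrogen on the right? The calculation arrives at an 18.2 kcal/mol reaction energy between the separate, relaxed molecules of the two sides, in electronic energy at B3LYP-D3(BJ)/def2-SVP in the gas phase. In the same order of levels, the next value is a 21.8 kcal/mol reaction energy between the separate, relaxed molecules of the two sides, in electronic energy at M06-2X/6-31G(d)//B3LYP-D3(BJ)/def2-SVP in the gas phase. Then comes an 18.9 kcal/mol reaction energy between the separate, relaxed molecules of the two sides, in electronic energy at PBE0-D3(BJ)/def2-TZVP//B3LYP-D3(BJ)/def2-SVP in the gas phase. The remaining value is an 18.8 kcal/mol reaction energy between the separate, relaxed molecules of the two sides, in electronic energy at ωB97X-D/def2-TZVP//B3LYP-D3(BJ)/def2-SVP in the gas phase.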